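The nitrone `CC/[CH:4]=[N+:9](/C)[O-:5]` has an ethyl group on C4 and a methyl group on N9, while O5 bears no substituent. C4 is drawn double-bonded to N9, which has a positive formal charge, and O5 has a negative one. The alkyne `CC[C:7]#[CH:3]` has an ethyl group on C7 and a hydrogen on C3.

Which alkyne carbon goes to which end of the nitrone? Two bonds form on each path. The substituted carbon at carbon path runs as `CC/[CH:4]=[N+:9](/C)[O-:5].CC[C:7]#[CH:3]>>CC[C@H:4]1[N:9](C)[O:5][CH:3]=[C:7]1CC`, where C4-C7 and O5-C3 form and the product is `CCC1=CON(C)[C@@H]1CC`. The substituted carbon at oxygen path runs as `CC/[CH:4]=[N+:9](/C)[O-:5].CC[C:7]#[CH:3]>>CC[C@H:4]1[N:9](C)[O:5][C:7](CC)=[CH:3]1`, where C4-C3 and O5-C7 form and the product is `CC[C:7]1=[CH:3][C@@H:4](CC)[N:9](C)[O:5]1`. Either way a five-membered ring closes, made of C4, N9, O5 and the two alkyne carbons.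

Which pairing should have the lower barrier? The forecaster pictured the nitrone as the electron-rich partner. It reasoned that the larger orbital coefficient of the alkyne should lie on the terminal carbon C3. The forecaster reasoned that C4 should be the more reactive end of the nitrone and that it should pair with C3. It argued that joining C7 to C4 would force two ethyl groups onto adjacent ring atoms. The forecaster expected that the substituted carbon at oxygen path would have the lower barrier. It judged that an alkyl group should give only a mild electronic bias. The forecaster guessed a definite size for the gap between the two barriers.

The level is ωB97M-V/def2-TZVP//B3LYP-D3(BJ)/def2-SVP in the gas phase, the energies are given in electronic energy and a barrier is counted from the separated molecules, unless something else is named. Take the two barriers. The blind forecast that the substituted carbon at oxygen path would have the lower barrier holds: the barrier in electronic energy above the separated molecules at ωB97M-V/def2-TZVP//B3LYP-D3(BJ)/def2-SVP in the gas phase on the substituted carbon at oxygen path, 13.8 kcal/mol, is lower than that on the substituted carbon at carbon path, 16.3 kcal/mol. As for the size of the separation, the blind forecast of 2.5 kcal/mol for the gap by which the substituted carbon at oxygen path would lie below the other, both barriers taken in electronic energy above the separated molecules at ωB97M-V/def2-TZVP//B3LYP-D3(BJ)/def2-SVP in the gas phase, came out exactly right, which counts as a hit.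

How far have the bonds come at the saddle points? Charges are IAO charges and bond orders are Wiberg bond orders in the IAO basis, at B3LYP-D3(BJ)/def2-SVP. The optimised structure on the first path has lengths of 2.20 Å for C4-C7 and 2.12 Å for O5-C3 at the transition state of the substituted carbon at carbon path. The second path shows lengths of 2.18 Å for C4-C3 and 2.18 Å for O5-C7 at the transition state of the substituted carbon at oxygen path. In each, the reacting atoms form a ring of five atoms. The transition state is early in both paths.

Which path does the calculation favour? The substituted carbon at oxygen path is favoured over the substituted carbon at carbon path, of the paths computed, and the barrier in electronic energy above the separated molecules at ωB97M-V/def2-TZVP//B3LYP-D3(BJ)/def2-SVP in the gas phase of the substituted carbon at oxygen path lies 2.5 kcal/mol below that of the substituted carbon at carbon path.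

What sets the two saddle points apart? Start with the nitrone carbon: the charge on C4 at the transition state of the substituted carbon at carbon path, -0.03 e, and that at the transition state of the substituted carbon at oxygen path, -0.02 e, are about the same. Next is the other end of the nitrone. The first path has -0.44 e on O5 at the transition state of the substituted carbon at carbon path. The second path has -0.46 e on O5 at the transition state of the substituted carbon at oxygen path. Now the alkyne carbons. The first path has -0.09 e on C7 at the transition state of the substituted carbon at carbon path and -0.18 e on C3. The second path has -0.29 e on C3 at the transition state of the substituted carbon at oxygen path and 0.03 e on C7.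

What about the two products? The reaction energy in electronic energy between the separate, relaxed molecules of the two sides at ωB97M-V/def2-TZVP//B3LYP-D3(BJ)/def2-SVP in the gas phase on the substituted carbon at oxygen path, -51.0 kcal/mol, is lower than that on the substituted carbon at carbon path, -47.4 kcal/mol.

There is a second pair of barriers too: the barrier in electronic energy above the separated molecules at B3LYP-D3(BJ)/def2-SVP in the gas phase on the substituted carbon at carbon path, 11.4 kcal/mol, is higher than that on the substituted carbon at oxygen path, 9.1 kcal/mol.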